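Question: in which two orientations can `CC(C)/C=[S+]/[O-]` add to `C#Cc1ccc(Cl)cc1`, how high is each barrier, and how do the two transition states differ?

In `CC(C)/[CH:1]=[S+:6]/[O-:4]`, C1 bears the isopropyl group and one hydrogen and is double-bonded to S6, which bears the positive formal charge; O4, attached to S6, bears the negative one. In `Clc1ccc([C:7]#[CH:3])cc1`, C3 is the alkyne end with its hydrogen, and C7 bears the chlorophenyl group. C1 and O4 must each bond to one alkyne carbon, so a ring of five atoms closes in either orientation, with S6 in it.

On the substituted carbon at oxygen path, `CC(C)/[CH:1]=[S+:6]/[O-:4].Clc1ccc([C:7]#[CH:3])cc1>>CC(C)[C@H:1]1[S:6][O:4][C:7](c2ccc(Cl)cc2)=[CH:3]1`, C1-C3 and O4-C7 form, and the product is `CC(C)[C@@H]1C=C(c2ccc(Cl)cc2)OS1`. On the substituted carbon at carbon path, `CC(C)/[CH:1]=[S+:6]/[O-:4].Clc1ccc([C:7]#[CH:3])cc1>>CC(C)[C@@H:1]1[S:6][O:4][CH:3]=[C:7]1c1ccc(Cl)cc1`, C1-C7 and O4-C3 form, and the product is `CC(C)[C@@H:1]1[S:6][O:4][CH:3]=[C:7]1c1ccc(Cl)cc1`. On both paths, C1-S6 drops to a single bond and C3-C7 drops to a double bond. C7, with its chlorophenyl group, ends up bonded to O4 on the one path and to C1 on the other.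

From the structures alone, the forecaster reasoned that C1 would be the nucleophilic end of the dipole (probably a mistake, since in a sulfine that end is usually the oxygen) and that C3 would be the exposed end of the alkyne. It thought that C1 would meet C3, and that the chlorophenyl group would delocalize the electron deficiency left on C7. The forecaster argued that the rival orientation would put the isopropyl and aryl groups on adjacent ring atoms. It reasoned that the aryl carbon would meet only the small oxygen end in the other orientation. The forecaster expected that the substituted carbon at oxygen path would have the lower barrier by a clear margin.

What follows is electronic energy at ωB97M-V/def2-TZVP on geometries from B3LYP-D3(BJ)/def2-SVP in the gas phase wherever nothing else is named, with each barrier counted from the separated molecules. The blind forecast that the substituted carbon at oxygen path would have the lower barrier does not hold: the barrier in electronic energy above the separated molecules at ωB97M-V/def2-TZVP//B3LYP-D3(BJ)/def2-SVP in the gas phase on the substituted carbon at carbon path, 21.2 kcal/mol, and that on the substituted carbon at oxygen path, 21.0 kcal/mol, are about the same. The barrier in electronic energy above the separated molecules at ωB97M-V/def2-TZVP//B3LYP-D3(BJ)/def2-SVP in the gas phase of the substituted carbon at oxygen path and that of the substituted carbon at carbon path lie 0.2 kcal/mol apart, which counts as about the same, and the substituted carbon at oxygen path and the substituted carbon at carbon path lie too close to name a winner.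

The transition states come next. The bond orders are of Wiberg's kind, in the IAO basis and the charges are IAO charges, at B3LYP-D3(BJ)/def2-SVP. The transition state is early in both paths, and the two paths are about the same in the mean share of their change in bond order that the two forming bonds have made and the charge on C1, all at the transition state. The two paths part in the balance between the two forming bonds: the synchronicity at the transition state of the substituted carbon at oxygen path, 0.61, is smaller than that at the transition state of the substituted carbon at carbon path, 0.86. For the bonds themselves, at the transition state of the substituted carbon at oxygen path, C1-C3 is further along than O4-C7.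

The charges on the reacting atoms give the second contrast. For the terminal oxygen, the charge on O4 at the transition state of the substituted carbon at carbon path, -0.66 e, is more positive than that at the transition state of the substituted carbon at oxygen path, -0.76 e. The alkyne carbons on the substituted carbon at oxygen path carry a charge of -0.23 e on C3 at the transition state of the substituted carbon at oxygen path and a charge of 0.03 e on C7. On the rival path, the alkyne carbons carry a charge of -0.09 e on C3 at the transition state of the substituted carbon at carbon path and a charge of -0.10 e on C7.

For the two products, the reaction energy in electronic energy between the separate, relaxed molecules of the two sides at ωB97M-V/def2-TZVP//B3LYP-D3(BJ)/def2-SVP in the gas phase on the substituted carbon at carbon path, -52.4 kcal/mol, is higher than that on the substituted carbon at oxygen path, -54.3 kcal/mol. One last comparison stays with the same two saddle points: the barrier in electronic energy above the separated molecules at B3LYP-D3(BJ)/def2-SVP in the gas phase on the substituted carbon at carbon path, 9.8 kcal/mol, and that on the substituted carbon at oxygen path, 9.4 kcal/mol, are about the same.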